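On seeing `COC(=O)[c:6]1c(=O)o[cH:4][cH:5][cH:7]1.C/[CH:1]=[CH:8]/Cl>>COC(=O)[C@:6]12C(=O)O[C@H:4]([CH:5]=[CH:7]1)[C@@H:1](C)[C@@H:8]2Cl`, the forecaster thought that the electronic match of the two molecules would be poor.

The step drawn here, read from left to right, is a Diels-Alder reaction of a 2-pyrone with an alkene.

Partner A is `COC(=O)[c:6]1[cH:7][cH:5][cH:4]oc1=O`, which bears C4, C5, C6 and C7, and partner B is `C/[CH:1]=[CH:8]/Cl`, which bears C1 and C8.

What do the drawn structures fix? Partner A is a ring of six atoms with one oxygen in it. C6 bears the ester group, and C4 stands next to the ring oxygen. C5 and C7 lie between C4 and C6 on one side of the ring, and the lactone carbonyl carbon lies between C6 and the ring oxygen on the other. In partner B, C1 bears the methyl group and C8 bears the chlorine. C6-C8 and C4-C1 are the two new bonds. C8-C1 drops to a single bond, C6-C7 and C5-C4 drop to single bonds, and C7-C5 rises to a double bond.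

How high should the barrier be? The forecaster reasoned that the lactone and the ester group would leave partner A an electron-poor diene. It judged that the chlorine would be a mild withdrawer and the methyl group a weak donor. The forecaster concluded that partner B would be only weakly activated. A poor match of this kind should push the barrier up. It reasoned that partner A would pay a further price on giving up the character of its ring.

How long should the two forming bonds be at the transition state? The forecaster expected C4-C1 to be the shorter of the two. It reasoned, mistakenly, that C4 would be the more nucleophilic end of the diene, when in fact the two carbonyl groups on C6 make C4 the electrophilic end. It expected C6-C8 to trail because the ester group on C6 and the chlorine on C8 would stand in its way.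

Where on the path should the transition state lie? The forecaster reasoned that a reaction of limited exothermicity with a high barrier should reach its saddle point roughly midway. The forecaster pictured partial bonds between contact distance and product lengths. It concluded that the transition state would be central.

Now the height of the climb. Unless something else is named, an energy here is an enthalpy at ωB97X-D/def2-TZVP on geometries from B3LYP-D3(BJ)/def2-SVP in the gas phase, and a barrier is counted from the separated molecules. The step faces a barrier of 15.3 kcal/mol in electronic energy above the separated molecules at B3LYP-D3(BJ)/def2-SVP in the gas phase. The same saddle point carries a barrier of 24.8 kcal/mol in enthalpy above the separated molecules at ωB97X-D/def2-TZVP//B3LYP-D3(BJ)/def2-SVP in the gas phase. The blind forecast of 27.0 kcal/mol for the barrier in enthalpy above the separated molecules at ωB97X-D/def2-TZVP//B3LYP-D3(BJ)/def2-SVP in the gas phase was 2.2 kcal/mol too high.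

What does the balance of the whole step come to? The step closes with a reaction energy in enthalpy between the separate, relaxed molecules of the two sides at ωB97X-D/def2-TZVP//B3LYP-D3(BJ)/def2-SVP in the gas phase that comes to -23.2 kcal/mol.

What do the partners pay to reach the saddle point? The electronic distortion energy of partner B at B3LYP-D3(BJ)/def2-SVP in the gas phase, 15.1 kcal/mol, is smaller than that of partner A, 25.4 kcal/mol. Against these costs stands an electronic interaction energy of -25.1 kcal/mol between the two distorted partners at the transition state at B3LYP-D3(BJ)/def2-SVP in the gas phase.

Next, the geometry of the two new bonds. The optimised structure has C6-C8 at 2.32 Å at the transition state. The forecast of 2.45 Å for C6-C8 was 0.13 Å too long, which counts as a hit. The other new bond is C4-C1 at 2.07 Å. The forecast of 2.15 Å for C4-C1 was 0.08 Å too long, which counts as a hit. For scale, the calculation has C6-C8 at 1.56 Å at the product end of the path and C4-C1 at 1.55 Å.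

Which frontier orbitals face each other, and does charge pass between the partners? The gap from the HOMO of partner B to the LUMO of partner A at B3LYP-D3(BJ)/def2-SVP, 4.3 eV, is smaller than the gap from the HOMO of partner A to the LUMO of partner B at B3LYP-D3(BJ)/def2-SVP, 7.0 eV. By bond order is meant the Wiberg bond order in the IAO basis, by charge the IAO charge, at B3LYP-D3(BJ)/def2-SVP. Partner B has given up 0.08 e of charge at the transition state, and partner A has taken up 0.08 e of charge at the transition state.

Does anything stand between the separated molecules and the product? The path has a single stage.

How far have the bonds come at the saddle point? The new bonds show C6-C8 with a bond order of 0.33 at the transition state and C4-C1 with a bond order of 0.46. Around the ring the structure has C7-C5 with a bond order of 1.54, C6-C7 with a bond order of 1.30 and C5-C4 with a bond order of 1.29. The old bond of partner B stands as C8-C1 with a bond order of 1.41. C6-C8 has made 34% of its change in bond order, and C4-C1 has made 48% of its change in bond order. The two forming bonds have made 41% of their change in bond order on average. The blind forecast that the transition state would be central holds: the saddle point is central.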